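What barrier does the step below have, where does it stand among the steps of its class, and what does it say for a next step of that class?

In `C[N:5]1[CH2:2][C@@:8](C)(c2cccc([N+](=O)[O-])c2)[C:4]1=O>>C[N:5]=[C:4]=O.C[C:8](c1cccc([N+](=O)[O-])c1)=[CH2:2]`, a methyl group sits on N5, a carbonyl oxygen on C4, two hydrogens on C2, and a methyl group and a phenyl ring with a nitro group in the meta position on C8. The step drawn here, read from left to right, is a [2+2] cycloreversion of a beta-lactam to an alkene and an isocyanate.

The reactant is a four-membered ring of three carbons and one nitrogen. N5 is bonded to C2 and to C4, and C8 is bonded to C2 and to C4. C4 is the lactam carbonyl carbon, and C8 carries four carbon neighbours and is the one stereocentre of the reactant. The only formal charges in the reactant lie in the nitro group, away from the ring.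

Two bonds break: C8-C4 and C2-N5. They stand on opposite sides of the ring and share no atom, and the one molecule becomes two. N5-C4 rises to a double bond, which gives methyl isocyanate, `C[N:5]=[C:4]=O`, where C4 now bears two double bonds, one to N5 and one to oxygen. C8-C2 rises to a double bond, which gives the alkene `[CH2:2]=[C:8](C)c1cccc([N+](=O)[O-])c1`, where C2 is now a methylene end and C8 is no longer a stereocentre.

On geometries from B3LYP-D3(BJ)/def2-SVP throughout: electronic energies in the gas phase, with barriers from the reactant at its lowest located minimum. The barrier of this step: 56.9 kcal/mol at B3LYP-D3(BJ)/def2-SVP; 59.8 kcal/mol at ωB97M-V/def2-TZVP; the move, +2.9 kcal/mol. The moves of 46 steps computed alike in its class have the median +2.3 kcal/mol; between +1.4 kcal/mol and +4.7 kcal/mol fall eight of ten moves: this step lies inside that span. Here the allowance outweighs the class's median move, +2.3 kcal/mol; for a next step computed alike, put the ωB97M-V/def2-TZVP barrier at the B3LYP-D3(BJ)/def2-SVP barrier plus the class's median, allowance 2.4 kcal/mol: of the steps counted, eight of ten or more bear that out. By themselves this step's two barriers differ by 2.9 kcal/mol; the sum with the median, 59.2 kcal/mol, is 0.6 kcal/mol off, within the allowance. The 46 steps counted do not include this step.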